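In `CC[C:5]([S:7][CH2:4][CH:3]=[CH2:2])=[CH2:1]>>CC[C:5](=[S:7])[CH2:1][CH2:2][CH:3]=[CH2:4]`, C1-C2 forms and S7-C4 breaks.

As drawn, the reactant is an allyl vinyl sulfide: sulfur joins an allyl group to a vinyl carbon that also bears an ethyl group. The product is a thioketone with a butenyl chain. The two carbon-carbon double bonds of the reactant become single bonds, while a carbon-sulfur double bond and a terminal alkene appear.

Reactant end of the path, transition state, product end: in that order, the labelled atoms' IAO charges, at B3LYP-D3(BJ)/def2-SVP, in e: C1 -0.31, -0.25, -0.25; C5 -0.08, -0.09, -0.02; S7 0.11, -0.06, -0.08; C4 -0.32, -0.26, -0.29; C3 -0.12, -0.13, -0.12; C2 -0.29, -0.24, -0.23.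

S7 is the sulfur of the drawing, bonded in the reactant to the allylic methylene group on one side and to the ethyl-bearing vinyl carbon on the other. In the calculation, the largest shift toward negative charge among the labelled atoms on the way to the transition state is S7's: 0.17 e.

By the transition state the larger part of the shift in charge on the labelled atoms has taken place.

Bond by bond, the Wiberg order (IAO basis, at B3LYP-D3(BJ)/def2-SVP) at the reactant end of the path, the transition state, the product end: C1-C2 0.00, 0.42, 0.97; S7-C4 0.97, 0.46, 0.00; C5-S7 1.03, 1.37, 1.85; C4-C3 1.04, 1.45, 1.97; C1-C5 1.90, 1.47, 1.02; C3-C2 1.95, 1.45, 1.03.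

C1-C2 is the bond between the two terminal methylene carbons of the reactant, one from the vinyl group and one from the allyl group. According to the frequency analysis, in the mode that belongs to the single imaginary frequency of 400i cm-1 at the transition state, C1-C2 has the largest share of the stretching of the two forming and breaking bonds: 67%.

Two of the changing bonds end at sulfur, the one to the allyl group and the one to the carbon that becomes the thiocarbonyl carbon of the product. Added up over the changing bonds that end at one atom, the Wiberg orders at the reactant end of the path, at the transition state and at the product end come to: S7 (S7-C4 and C5-S7): 2.00, 1.83, 1.85, at the transition state neither lowest nor highest by as much as 0.10.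

At the transition state the reacting atoms form a ring of six atoms, a chair. For the passage of the allyl vinyl sulfide through the chair, the calculation gives a barrier of 26.0 kcal/mol in electronic energy above the reactant at its lowest located minimum at ωB97M-V/def2-TZVP//B3LYP-D3(BJ)/def2-SVP in the gas phase.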